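`CO[C:1]1=[C:5](Cl)[CH2:9][N:3]=[N:6][CH2:4]1`

C9-N3 and C4-N6 are the two bonds to break in `CO[C:1]1=[C:5](Cl)[CH2:9][N:3]=[N:6][CH2:4]1>>CO[C:1]([C:5](Cl)=[CH2:9])=[CH2:4].[N:3]#[N:6]`. The step drawn here, read from left to right, is a retro-Diels-Alder loss of dinitrogen from a 3,6-dihydropyridazine to a diene.

What does the ring of the reactant hold? Six atoms, in the order C1, C5, C9, N3, N6, C4, with C4 bonded back to C1. Its double bonds are C5-C1 and N6-N3.

What sits at the reacting atoms? C1 carries a methoxy group through oxygen, and C5 carries a chlorine atom. C9 and C4 are methylene carbons, each bonded to one ring nitrogen.

What do the remaining bonds become? C9-C5 rises to a double bond, and C1-C4 rises to a double bond. C5-C1 drops to a single bond. N6-N3 is the triple bond of the departing dinitrogen.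

What is the other product? A diene whose four carbons run C4, C1, C5, C9.

Barriers are heights above the reactant at its lowest located minimum; one level serves throughout, B3LYP-D3(BJ)/def2-SVP, and the energies are electronic; every structure stays as optimised in the gas phase; a solvent model changes the energy alone. In the gas phase this step's barrier is 11.3 kcal/mol; in a conductor-like polarizable continuum model of acetonitrile it is 11.1 kcal/mol, and the shift is -0.2 kcal/mol. Across the 345 steps counted in this class, the same change of medium shifts the barrier by +1.9 kcal/mol in the median, and by +0.8 kcal/mol to +2.3 kcal/mol in eight of ten; this step, itself counted, lies below that span. As for a further step of this class, the barrier in the gas phase plus 1.9 kcal/mol serves as the estimate of the one in the conductor-like model of acetonitrile, plus or minus 1.1 kcal/mol, the span's greatest distance from the median; that margin is on the change of medium alone; the margin of this class is larger than half of its median shift (1.1 kcal/mol against 1.9 kcal/mol): in eight of ten counted steps the barrier shifts the same way, by +0.8 kcal/mol at one end and +2.3 kcal/mol at the other. With this step's own numbers the rule reads 11.3 kcal/mol plus 1.9 kcal/mol, or 13.2 kcal/mol, and the calculation in the conductor-like model of acetonitrile has 11.1 kcal/mol, a distance of 2.1 kcal/mol, outside the margin; had nothing been added, only 0.2 kcal/mol would lie between the two: this step is served better without the rule.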